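`Fc1ccccc1[C:4]#[N+:2][S-:1].C[C:3]#[C:8]Br>>C[c:3]1[s:1][n:2][c:4](-c2ccccc2F)[c:8]1Br`

`Fc1c(F)c(F)c([C:4]#[N+:2][S-:1])c(F)c1F.C[C:3]#[C:8]Br>>C[c:3]1[s:1][n:2][c:4](-c2c(F)c(F)c(F)c(F)c2F)[c:8]1Br`

The pair shown is made of two reactions of a single class: each time, from left to right as drawn, a 1,3-dipolar cycloaddition of a nitrile sulfide to an alkyne.

The alkyne `C[C:3]#[C:8]Br` stands on the left-hand side of both reactions, with a methyl group on C3, a bromine atom on C8 and a triple bond between C3 and C8. Beside it stands a nitrile sulfide: `Fc1ccccc1[C:4]#[N+:2][S-:1]` in the 2-fluorophenyl member, `Fc1c(F)c(F)c([C:4]#[N+:2][S-:1])c(F)c1F` in the pentafluorophenyl member. Each has the chain C4, N2, S1, with a triple bond between C4 and N2, a formal positive charge on N2 and a formal negative charge on S1. The right-hand side of each member is one neutral molecule, `C[c:3]1[s:1][n:2][c:4](-c2ccccc2F)[c:8]1Br` in the 2-fluorophenyl member and `C[c:3]1[s:1][n:2][c:4](-c2c(F)c(F)c(F)c(F)c2F)[c:8]1Br` in the pentafluorophenyl member, built on a five-membered ring of one sulfur, one nitrogen and three carbon atoms. In that ring the atoms stand in the order S1, N2, C4, C8, C3. Two bonds are new on the right-hand side, the same in both members: C4-C8 forms between the aryl-bearing carbon and the bromine-bearing carbon, and S1-C3 forms between the sulfur and the methyl-bearing carbon. The triple bonds C4-N2 and C8-C3 are gone, each of these atom pairs being a ring bond on the right-hand side, and the formal charges on N2 and S1 are gone as well. The one group that differs is the aryl group, bonded directly to C4 on both sides, so it sits on an atom whose bonds change. In the 2-fluorophenyl member the phenyl ring carries one fluorine atom, on a carbon next to the one bonded to C4. In the pentafluorophenyl member all five remaining ring carbons carry fluorine, two of them next to that carbon.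

Right-hand side less left-hand side, taken between the separate, relaxed molecules of the two sides: that is either member's reaction energy; structures are not part of the comparison: reactants and products are the gas-phase ones in both media; the level B3LYP-D3(BJ)/def2-SVP and electronic energy are common to the four reaction energies; two reaction energies within 1.0 kcal/mol of each other are too close to call; otherwise the more negative one is named as the lower. In the gas phase the reaction energy of the 2-fluorophenyl member is -81.2 kcal/mol and that of the pentafluorophenyl member -83.5 kcal/mol; the two differ by 2.3 kcal/mol, with the pentafluorophenyl member the lower. In a conductor-like polarizable continuum model of acetonitrile the 2-fluorophenyl member shows a reaction energy of -78.8 kcal/mol, the pentafluorophenyl member one of -81.8 kcal/mol: the pentafluorophenyl member is lower in reaction energy by 3.0 kcal/mol. The difference, the pentafluorophenyl member's reaction energy less the 2-fluorophenyl member's, is what a formal exchange would cost or give: the pentafluorophenyl member's reaction forwards together with the 2-fluorophenyl member's backwards. Between the gas phase and the conductor-like model of acetonitrile the shifts in reaction energy are +2.4 kcal/mol for the 2-fluorophenyl member, +1.7 kcal/mol for the pentafluorophenyl member: the difference goes from -2.3 kcal/mol to -3.0 kcal/mol, a change of 0.7 kcal/mol. Within the class (434 counted pairs from 325 reactions), signs aside, the median is 3.4 kcal/mol for a reaction energy's shift and 0.4 kcal/mol for a difference's change, and 0.9 kcal/mol bounds the change in eight pairs out of ten; a lower member is named in the gas phase in 229 pairs; in the conductor-like model of acetonitrile that member stays lower in 196, gives way in 6, and the call is too close in 27; the pairs counted for the class include this pair. If a pair is a new one of this class, the difference in the conductor-like model of acetonitrile can be put equal to the one in the gas phase, a rule that is off by 0.9 kcal/mol or less eight times out of ten; in 196 of the 229 ranked pairs the lower member stays the same; one reaction energy alone shifts by 3.4 kcal/mol in the median, at least double the 0.4 kcal/mol of a difference; the accuracy of the continuum model is not what these counts test. Held against that rule, this pair's difference changes by 0.7 kcal/mol, within the rule's 0.9 kcal/mol; the pentafluorophenyl member stays the lower member, in the gas phase and in the conductor-like model of acetonitrile.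

How often such an estimate holds was counted on some computed cases of the class; for further cases it may hold less often.

On the same geometries the more reliable ωB97M-V/def2-TZVP gives gas-phase reaction energies of -89.9 kcal/mol for the 2-fluorophenyl member and -93.4 kcal/mol for the pentafluorophenyl member.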